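Look at the reaction as drawn, and start with the groups at the reacting atoms: `CC(=O)[C:2]#[N+:9][O-:7].C/[N:3]=[CH:5]/CCC#N>>CC(=O)[C:2]1=[N:9][O:7][C@H:5](CCC#N)[N:3]1C`. As drawn, from left to right, this step is a 1,3-dipolar cycloaddition of a nitrile oxide to an imine. What do you see on the left? In `CC(=O)[C:2]#[N+:9][O-:7]`, C2 carries an acetyl group, whose carbonyl carbon is bonded directly to C2. C2 is triple-bonded to N9, which bears a formal plus charge, and N9 is bonded to O7, which bears a formal minus charge. And the partner? In `C/[N:3]=[CH:5]/CCC#N`, N3 carries a methyl group and is double-bonded to C5, while C5 carries one hydrogen and a chain of two methylene groups ending in a cyano group. Which bonds have to change? Two bonds form, C2-N3 and O7-C5. C2-N9 is drawn as a double bond on the product side, and N3-C5 drops to a single bond. What do you find in `CC(=O)[C:2]1=[N:9][O:7][C@H:5](CCC#N)[N:3]1C`? A five-membered ring runs through C2, N9, O7, C5 and N3. N9 and O7 carry no formal charge there, and C5 is drawn as a stereocentre.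

Nothing was optimised in a solvent model: the gas-phase geometries are kept, and the energy in such a model is computed on them as they are; each barrier stands above the separated molecules; one level serves throughout, B3LYP-D3(BJ)/def2-SVP, and the energies are electronic. The barrier of this step is 4.4 kcal/mol in the gas phase, 4.9 kcal/mol in a conductor-like polarizable continuum model of toluene, a shift of +0.5 kcal/mol with the change of medium. Taking the 73 counted steps of the class together, the barrier shifts by a median of +1.1 kcal/mol, in eight of ten steps by +0.4 kcal/mol to +1.7 kcal/mol; this step belongs to those counted and lies within that span. As for a further step of this class, the class's rule gives that step's barrier in the conductor-like model of toluene as the one in the gas phase plus 1.1 kcal/mol; the margin on that is 0.7 kcal/mol, the farthest that the span runs from its median; the margin takes up the spread of the shift: how near a continuum model comes to a real solvent is another matter; at 0.7 kcal/mol the margin is over half of the median's 1.1 kcal/mol: the rule says which way the barrier shifts rather than how far. With this step's own numbers the rule reads 4.4 kcal/mol plus 1.1 kcal/mol, or 5.5 kcal/mol; the calculation in the conductor-like model of toluene gives 4.9 kcal/mol, and that leaves 0.6 kcal/mol, inside the margin; had nothing been added, only 0.5 kcal/mol would lie between the two: this step is served better without the rule.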